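`CC[C:4]1=[CH:9][C:8](=O)[C@@H:1]1[Si](C)(C)C`

Note to self: groups on the reacting atoms, straight from the drawing. C1 carries a trimethylsilyl group and one hydrogen, and it is a stereocentre as drawn. C4, bonded to C1, carries an ethyl group. C8, the other ring neighbour of C1, is the carbonyl carbon, with its oxygen doubly bonded to it. C9 stands between C8 and C4 and carries one hydrogen. C4 and C9 are the two ends of the ring double bond.

The whole molecule is `CCC1=CC(=O)[C@@H]1[Si](C)(C)C`, a ketone built on a ring of four carbons, with one double bond in that ring. With labels it reads `CC[C:4]1=[CH:9][C:8](=O)[C@@H:1]1[Si](C)(C)C`.

The reaction as drawn: `CC[C:4]1=[CH:9][C:8](=O)[C@@H:1]1[Si](C)(C)C>>CC/[C:4]([CH:9]=[C:8]=O)=[CH:1]\[Si](C)(C)C`. C8-C1 breaks, and the ring opens there. In the same step C8-C9 rises to a double bond, C4-C1 rises to a double bond, and C9-C4 drops to a single bond. No bond forms between two atoms that were unbonded in the ring.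

The product is `CC/C(C=C=O)=C\[Si](C)(C)C`, labelled `CC/[C:4]([CH:9]=[C:8]=O)=[CH:1]\[Si](C)(C)C`. The four old ring carbons now make an open chain with C1 at one end and C8 at the other. C8 keeps its oxygen and is double-bonded on both sides, which gives a ketene unit. C9 keeps its hydrogen and links that unit to C4. C4 keeps the ethyl group and is now the branch point of the chain. C1 keeps the trimethylsilyl group and its hydrogen, and it has turned from a stereocentre into an alkene carbon. The new alkene is drawn with a defined geometry: the trimethylsilyl group on C1 stands on the same side as the ethyl group on C4, across from the arm that holds C9.

42 reactions that we have computed ourselves make up a card of this reaction's class: each, as drawn, an electrocyclic ring opening of a cyclobutenone to a vinylketene, each with a path that joins its two ends; all of them are computed here along the path that forms the new stereogenic double bond in the (E) form, and have an alkyl group as their varied group. At ωB97M-V/def2-TZVP//B3LYP-D3(BJ)/def2-SVP in the gas phase, all energies are electronic; a barrier counts from the minimum at the reactant end of the path. From 25.0 kcal/mol to 33.3 kcal/mol run the middle eight tenths of the card's barriers; the median of all is 29.1 kcal/mol. As an estimate for a member left out, the median of the others has a mean absolute error of 2.5 kcal/mol; for 48% of the members it lies within two kcal/mol. The card's estimate for this reaction, made without it, comes to 29.1 kcal/mol. Its calculated barrier is 28.9 kcal/mol. That lies inside the span of the card's middle eight tenths. The estimate missed by 0.2 kcal/mol, too high; that is smaller than the card's mean error of 2.5 kcal/mol. At the saddle point, for C8-C1 eight of ten of the card's reactions have 2.09 Å to 2.19 Å, the card estimates 2.11 Å, and the calculation gives 2.14 Å. The saddle point is central, judged by how far the bond changes have come.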